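In the alkyne `[CH:4]#[C:3]C(C)(C)C(=O)OCC`, C3 is bonded to a carbon that carries two methyl groups and an ethyl ester group, and the other alkyne carbon, C4, carries one hydrogen. In the sulfenic acid `C[S:2][OH:7]`, S2 carries a methyl group and is bonded to O7, which carries H7. The reaction as drawn is `CCOC(=O)C(C)(C)[C:3]#[CH:4].C[S:2][OH:7]>>CCOC(=O)C(C)(C)[C:3](=[CH2:4])[S@:2](C)=[O:7]`. The step drawn here, read from left to right, is a syn addition of a sulfenic acid to an alkyne over five centres, giving the vinyl sulfoxide. Two atoms of the acid go to two different alkyne carbons. H7 passes from O7 to C4: the O7-H7 bond breaks and the C4-H7 bond forms, which leaves C4 as a methylene end with two hydrogens. S2 goes to the neighbouring carbon, where the C3-S2 bond forms. The C4-C3 bond, triple in the alkyne, is double in the product `[CH2:4]=[C:3]([S@:2](C)=[O:7])C(C)(C)C(=O)OCC`. In that product, S2 carries the methyl group, C3 and O7, the sulfur-oxygen bond is drawn double, and the configuration at S2 is specified in the drawing. Every barrier here is an electronic energy at B3LYP-D3(BJ)/def2-SVP; no structure was relaxed in a solvent model: each such model acts on the gas-phase geometries as they are; the zero of every barrier is the separated molecules. This step's barrier is 3.9 kcal/mol in the gas phase and 5.9 kcal/mol in a conductor-like polarizable continuum model of toluene, a shift of +2.0 kcal/mol with the change of medium. Across the 338 steps counted in this class, the same change of medium shifts the barrier by +1.8 kcal/mol in the median, and by +1.4 kcal/mol to +2.1 kcal/mol in eight of ten; this step, itself counted, lies within that span. Should a further step of the class come up, add 1.8 kcal/mol to its barrier in the gas phase to estimate the one in the conductor-like model of toluene; that estimate has a margin of 0.4 kcal/mol, the farthest that the span runs from its median; no error of a continuum model is in that margin, only the spread of the shift. With this step's own numbers the rule reads 3.9 kcal/mol plus 1.8 kcal/mol, or 5.7 kcal/mol, beside 5.9 kcal/mol computed in the conductor-like model of toluene; the two lie 0.2 kcal/mol apart, inside the margin; the barrier in the gas phase, left as it is, lies 2.0 kcal/mol from the value computed in the conductor-like model of toluene.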